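`c1ccc(O[C@@H:9]([CH2:8][CH:5]=[CH2:6])[CH:3]=[CH2:4])cc1>>c1ccc(O/[CH:9]=[CH:3]\[CH2:4][CH2:6][CH:5]=[CH2:8])cc1`

`C1COC([C@@H:9]([CH2:8][CH:5]=[CH2:6])[CH:3]=[CH2:4])O1>>C1COC(/[CH:9]=[CH:3]\[CH2:4][CH2:6][CH:5]=[CH2:8])O1`

Taken from left to right as drawn, the one reaction is a Cope rearrangement and so is the other.

The phenoxy member and the 1,3-dioxolan-2-yl member share the same six reacting carbons, C3, C4, C5, C6, C8 and C9, and each has one molecule on the left-hand side and one on the right-hand side. On the left, C9 is a stereocentre carrying one hydrogen, a vinyl group made of C3 and C4, and an allyl group made of C8, C5 and C6. On the right, the six carbons form one unbranched chain in the sequence C9, C3, C4, C6, C5, C8, with C8 as its terminal methylene. C6-C4 forms and C8-C9 breaks. C5-C8 rises to a double bond, and C9-C3 rises to a double bond. C6-C5 drops to a single bond, and C3-C4 drops to a single bond. The one group that is changed is the group on C9. In the phenoxy member it is a benzene ring joined to C9 through an oxygen atom. In the 1,3-dioxolan-2-yl member it is a five-membered ring with two oxygen atoms, joined to C9 through the ring carbon between them. On both sides of each reaction, this group stands directly on C9, an atom whose bonds change.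

For both members the reaction energy is taken between the reactant and the product, each at its lowest located minimum, right-hand side less left-hand side; lower means more negative or less positive, and a lower member is named only where the two differ by more than 1.0 kcal/mol; at neither level is a structure relaxed again: reactants and products stand as optimised at B3LYP-D3(BJ)/def2-SVP; gas phase and electronic energy are common to the four reaction energies.

The reaction energies at B3LYP-D3(BJ)/def2-SVP are -3.9 kcal/mol (the phenoxy member) and 2.8 kcal/mol (the 1,3-dioxolan-2-yl member): the phenoxy member is lower in reaction energy by 6.7 kcal/mol.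

Taken at B3LYP-D3(BJ)/def2-TZVP, the reaction energy is -2.9 kcal/mol in the phenoxy member's case and 1.5 kcal/mol in the 1,3-dioxolan-2-yl member's; the difference comes to 4.4 kcal/mol, and the lower value belongs to the phenoxy member.

The difference, the 1,3-dioxolan-2-yl member's reaction energy less the phenoxy member's, is itself a reaction energy: that of a formal exchange, the 1,3-dioxolan-2-yl member's reaction run forwards and the phenoxy member's run backwards.

From B3LYP-D3(BJ)/def2-SVP to B3LYP-D3(BJ)/def2-TZVP, +1.0 kcal/mol is the shift of the phenoxy member's reaction energy and -1.3 kcal/mol that of the 1,3-dioxolan-2-yl member's; the difference was +6.7 kcal/mol and becomes +4.4 kcal/mol: a change of 2.3 kcal/mol.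

The count for this class covers 249 pairs built from 192 reactions: by size, reaction energies shift by 0.5 kcal/mol in the median and differences change by 0.5 kcal/mol; eight in ten differences change by no more than 0.9 kcal/mol; a lower member can be named at B3LYP-D3(BJ)/def2-SVP in 184 pairs: at B3LYP-D3(BJ)/def2-TZVP the same member is lower in 166, the other in none, and the call is too close in 18; that count includes this pair.

Looking ahead to the next pair of this class, no correction is applied: the difference at B3LYP-D3(BJ)/def2-SVP is taken over at B3LYP-D3(BJ)/def2-TZVP, and eight times out of ten that misses by 0.9 kcal/mol or less; the ranking is kept in 166 of 184 ranked pairs; here the difference is no steadier than a single reaction energy, whose median shift is 0.5 kcal/mol against 0.5 kcal/mol; the counts compare one setting with the other and give no verdict on either level.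

In this pair the difference changes by 2.3 kcal/mol, outside the rule's 0.9 kcal/mol; the ranking is the same both times: the phenoxy member lies lower at B3LYP-D3(BJ)/def2-SVP and at B3LYP-D3(BJ)/def2-TZVP.

How often such an estimate holds was counted on some computed cases of the class; for further cases it may hold less often.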